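`FC(F)[C:5]1=[CH:1][C:6](=[O:10])[C:3](=[O:7])[O:2]1>>FC(F)[C:5]([CH:1]=[C:6]=[O:10])=[O:2].[C-:3]#[O+:7]`

`c1ccc(O[C:5]2=[CH:1][C:6](=[O:10])[C:3](=[O:7])[O:2]2)cc1>>c1ccc(O[C:5]([CH:1]=[C:6]=[O:10])=[O:2])cc1.[C-:3]#[O+:7]`

Read from left to right, both reactions drawn here are of one class: each is a loss of carbon monoxide from a furan-2,3-dione to an alpha-oxoketene.

Same in both: the core. Each reactant is a five-membered ring with one ring oxygen, two neighbouring carbonyl carbons and one carbon-carbon double bond. Going round it: O2, C3 carrying O7, C6 carrying O10, C1 carrying the one hydrogen, C5, and back to O2. C1 and C5 are the double-bonded pair. In the difluoromethyl member and the phenoxy member alike, two bonds break, O2-C3 and C3-C6, and no bond forms between atoms that were apart. C3 leaves the ring with O7 as carbon monoxide: C3-O7 rises to a triple bond. The rest of the ring opens into a chain. O2-C5 rises to a double bond, C1-C5 drops to a single bond, and C6-C1 rises to a double bond. C5 ends as a carbonyl carbon and C6 as the central carbon of the ketene, with O10 still on it.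

The one change is the group on C5: difluoromethyl, bound through its carbon, in the difluoromethyl member; phenoxy, bound through its oxygen, in the phenoxy member. C5 keeps its three neighbours and is an end of neither breaking bond, but it is bonded directly to O2, an end of O2-C3. Products: carbon monoxide in both, plus the alpha-oxoketene with the group on C5.

For either member a barrier is the height above the reactant at its lowest located minimum; gaps of 1.0 kcal/mol or less are left uncalled; the barriers are told in electronic energy, all of them at B3LYP-D3(BJ)/def2-SVP; no structure is optimised anew in the solvent model: the geometries are the gas-phase ones.

In the gas phase the barrier is 23.9 kcal/mol for the difluoromethyl member and 18.6 kcal/mol for the phenoxy member, a gap of 5.3 kcal/mol with the phenoxy member as the lower.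

The difluoromethyl member's barrier stands at 25.4 kcal/mol and the phenoxy member's at 20.7 kcal/mol in a conductor-like polarizable continuum model of toluene; between the two lies a gap of 4.7 kcal/mol, the phenoxy member being the lower.

With the change of medium the difluoromethyl member's barrier moves by +1.5 kcal/mol and the phenoxy member's by +2.1 kcal/mol; the phenoxy member's barrier less the difluoromethyl member's makes a gap of -5.3 kcal/mol before the change and of -4.7 kcal/mol after, a move of 0.6 kcal/mol.

Over 345 counted pairs, made of 238 reactions of this class, a gap moves by 0.2 kcal/mol in the median where a barrier moves by 1.6 kcal/mol (sizes alone), and by 0.5 kcal/mol or less in eight pairs of ten; the order that is called in the gas phase, in 196 pairs, stands in the conductor-like model of toluene in 185, is turned round in none and is too close to call in 11; this pair is one of those counted.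

When a further pair of the class is taken up, the gap in the conductor-like model of toluene is usually found within 0.5 kcal/mol of the gap in the gas phase; the barriers themselves move at least twice as far: 1.6 kcal/mol in the median against 0.2 kcal/mol; none of these numbers says how accurate the continuum model is.

This pair's gap moves by 0.6 kcal/mol, beyond the 0.5 kcal/mol that eight of ten keep; the order of the two holds, with the phenoxy member the lower in the gas phase as in the conductor-like model of toluene.

How often such an estimate holds was counted on some computed cases of the class; for further cases it may hold less often.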